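`CC(=O)/[CH:6]=[N+:3](\C)[CH2-:8].C/[CH:5]=[CH:7]\OC(F)(F)F`

One group separates these two reactions: the group on C6 is acetyl in one member and ethyl in the other. The acetyl member runs as `CC(=O)/[CH:6]=[N+:3](\C)[CH2-:8].C/[CH:5]=[CH:7]\OC(F)(F)F>>CC(=O)[C@H:6]1[N:3](C)[CH2:8][C@@H:5](C)[C@H:7]1OC(F)(F)F`. The ethyl member has the dipole `[CH2-]/[N+](C)=C/CC` and meets the same alkene, `C/C=C\OC(F)(F)F`.

What do the drawings show? In each member two bonds form, C6-C7 and C8-C5, and a ring of five atoms closes around N3. C7-C5 and N3-C6 drop to single bonds in the same step. C5 carries a methyl group and C7 the trifluoromethoxy group in both members. The varied group stands directly on C6, an atom that gains a bond. The acetyl group brings a carbonyl to that position, and the ethyl group brings none.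

What does this one exchange do to the barrier? For the energies, what follows is electronic energy at ωB97M-V/def2-TZVP on geometries from B3LYP-D3(BJ)/def2-SVP in the gas phase, with each barrier counted from the separated molecules, wherever nothing else is named. Across the pair, going from the acetyl member to the ethyl member lowers the barrier in electronic energy above the separated molecules at ωB97M-V/def2-TZVP//B3LYP-D3(BJ)/def2-SVP in the gas phase by 10.5 kcal/mol, from 6.6 kcal/mol to -3.9 kcal/mol.

What do the two transition states look like? For what comes next, by bond order is meant the Wiberg bond order in the IAO basis, by charge the IAO charge, at B3LYP-D3(BJ)/def2-SVP. The transition state is early in both members.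

How long is the new bond at the varied carbon in each? C6-C7 at the transition state of the ethyl member, 2.53 Å, is longer than that bond at the transition state of the acetyl member, 2.42 Å.

And the new bond at the methylene end of the dipole, away from the varied group? C8-C5 at the transition state of the acetyl member, 2.26 Å, is shorter than that bond at the transition state of the ethyl member, 2.51 Å.

How do the two new bonds stand against each other within one member? In the acetyl member, C8-C5 at the transition state of the acetyl member, 2.26 Å, is shorter than C6-C7, 2.42 Å. In the ethyl member, C6-C7 at the transition state of the ethyl member, 2.53 Å, and C8-C5, 2.51 Å, are about the same, and at the transition state of the ethyl member, C8-C5 and C6-C7 are about equally far along.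

What charge sits on the reacting carbons? At the carbon carrying the varied group, the charge on C6 at the transition state of the acetyl member, -0.16 e, is more negative than that at the transition state of the ethyl member, -0.12 e. At the methylene end of the dipole, the charge on C8 at the transition state of the ethyl member, -0.33 e, is more negative than that at the transition state of the acetyl member, -0.21 e. At the alkene carbon bonding to that end, the charge on C5 at the transition state of the acetyl member, -0.17 e, and that at the transition state of the ethyl member, -0.16 e, are about the same.

Where does each step end? With the five-membered ring in place, the reaction energy in electronic energy between the separate, relaxed molecules of the two sides at ωB97M-V/def2-TZVP//B3LYP-D3(BJ)/def2-SVP in the gas phase for the acetyl member, -59.9 kcal/mol, is higher than that for the ethyl member, -78.1 kcal/mol.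

Does the barrier go along with the C8-C5 distance at the transition state?

In this pair the lower barrier in electronic energy above the separated molecules at ωB97M-V/def2-TZVP//B3LYP-D3(BJ)/def2-SVP in the gas phase goes with the longer C8-C5 distance at the transition state.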